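`C[C:4](C(=O)C[CH:7](O)O)=[O:5]`

The ring of atoms in which the bonds change at the saddle point of this step has four members, C4, O5, H7 and C7, and it belongs to the reaction `C[C:4](C(=O)C[CH:7](O)O)=[O:5]>>C[C:4]1([OH:5])C(=O)C[C:7]1(O)O`. The steps classed with this one are steps that start from one molecule, taken from two public data sets and computed anew; they share one pattern of bonds with it: a carbon-carbon bond forms, a hydrogen-oxygen bond forms, a carbon-hydrogen bond breaks and a carbon-oxygen double bond becomes a single bond. For the class it counts which bonds change and which of them share an atom, nothing else in the molecule; no member has more than 10 non-hydrogen atoms.

The reactant is an open chain of five carbons that carries two neighbouring ketone groups and, at its other end, a carbon with two hydroxyl groups. A methyl group stands on C4, the carbonyl carbon whose oxygen is O5. The other neighbour of C4 is the second ketone carbon, which is joined through a methylene group to C7. C7 is the carbon of a geminal diol: it bears two hydroxyl groups, H7 and the methylene group. Two bonds form in this step, and one breaks. C7-C4 forms between the diol carbon and the ketone carbon. O5-H7 forms on the oxygen of that same ketone. C7-H7 breaks, and C4-O5 drops to a single bond. The new carbon-carbon bond closes a cyclobutanone, whose ring consists of C4, the remaining ketone carbon, the methylene carbon and C7. In this product C4 bears a methyl group and a hydroxyl group made up of O5 and the former H7, and C7 bears two hydroxyl groups and no hydrogen.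

Measured from the minimum at the reactant end of the path, the two barriers share one level, B3LYP-D3(BJ)/def2-SVP in the gas phase, which also gave geometries and harmonic frequencies; in this class one molecule passes through the saddle point. A barrier with zero-point energy is the electronic barrier plus the change in the energy that vibrations retain at absolute zero. This step's barrier goes from 92.2 kcal/mol in electronic energy to 87.7 kcal/mol with zero-point energy: by -4.5 kcal/mol. In the 96 steps counted for this class the median correction is -3.5 kcal/mol, four in five from -4.5 kcal/mol to -2.6 kcal/mol; this step's correction lies at the lower end of that range. Taking 3.5 kcal/mol off the electronic barrier of each of these steps gave the one with zero-point energy to within 1.0 kcal/mol in at least four cases in five: the margin to keep. Checked on this step itself: 88.7 kcal/mol from the rule, 87.7 kcal/mol from the calculation, a distance of 1.0 kcal/mol, inside the margin.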